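The reactant `N[C:4]1=[C:8](N)[CH:9](O)[C:7]1=O` is a ring of four carbon atoms. C7 is a carbonyl carbon. C9, next to it, carries a hydroxy group and one hydrogen. C4 and C8 are joined by the ring's double bond, and each of them bears an amino group. The product `NC(=C=O)/C(N)=C/O` is an open chain.

Which bonds must change to get from one to the other? C9-C7 breaks, and with that the ring is open. C9-C8 rises to a double bond, C8-C4 drops to a single bond, and C7-C4 rises to a double bond, so that C7 ends as the middle carbon of a ketene group. The four reacting atoms are the four atoms of the ring itself.

In how many stages would this run? The forecaster pictured a stretching of the ring bond coupled to a rotation of the chain ends. It reasoned that this is a single motion, so one transition state was expected.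

How high should the barrier be? The forecaster argued that the hydroxy group on the ring carbon that leaves would ease the opening. It thought that the two amino groups would stabilise the reactant, and that the amino group next to the new ketene carbon would bring no help. The forecaster judged that these effects would work against each other, so it expected a barrier close to that of an ordinary ring opening of this kind.

Where on the path would the transition state lie? The forecaster reasoned that the conjugated open chain should lie close in energy to the ring. A transition state of central position was therefore expected.

Now the path itself. Two conventions come in here: what follows is electronic energy at B3LYP-D3(BJ)/def2-SVP in the gas phase wherever nothing else is named, with each barrier counted from the minimum at the reactant end of the path, and bond orders are Wiberg bond orders in the IAO basis.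

The thing to look at from the reactant end is the ring bond between the carbonyl carbon and the carbon with the hydroxy group. In the calculation, at 1% of the stretch of the path in which the bonds change the electronic energy at B3LYP-D3(BJ)/def2-SVP in the gas phase is 4.0 kcal/mol above the minimum at the reactant end of the path, with C9-C7 at 1.62 Å (bond order 0.84).

How high is the top of the path? The computed profile has a 23.1 kcal/mol barrier in electronic energy above the minimum at the reactant end of the path at B3LYP-D3(BJ)/def2-SVP in the gas phase. On the same geometries the second method yields a 28.4 kcal/mol barrier in electronic energy above the minimum at the reactant end of the path at ωB97M-V/def2-TZVP//B3LYP-D3(BJ)/def2-SVP in the gas phase. On the height, the blind forecast of 27.0 kcal/mol for the barrier in electronic energy above the minimum at the reactant end of the path at B3LYP-D3(BJ)/def2-SVP in the gas phase came out 3.9 kcal/mol too high.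

Where does that top stand among the bond changes? The transition state lies at 71% of the stretch of the path in which the bonds change. Concerning its position, the blind forecast that the transition state would be central does not hold: judged by how far the bond changes have come, the transition state is late.

What remains of the ring bond at the product end of the stretch? There, at 100% of the stretch of the path in which the bonds change the electronic energy at B3LYP-D3(BJ)/def2-SVP in the gas phase is 18.3 kcal/mol above the minimum at the reactant end of the path, with C9-C7 at 2.59 Å (bond order 0.11). At this level and at this point of the path, the open chain lies higher than the forecaster's guess, which put it close in energy to the ring.

The blind forecast that the path would run in one stage holds: the path runs in one stage.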